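In `C/[C:4](=[CH:6]\N)[CH2:3][OH:7]` the hydroxyl group sits on the methylene carbon C3; the neighbouring C4 bears a methyl group and is double-bonded to C6; and C6 carries an amino group and one hydrogen. Labelled on its reacting atoms, the step runs `C/[C:4](=[CH:6]\N)[CH2:3][OH:7]>>C[C:4]([CH:6](N)[OH:7])=[CH2:3]`. O7 moves from C3 to C6: C6-O7 forms and C3-O7 breaks, C4-C6 drops to a single bond and C3-C4 rises to a double bond. The reacting atoms C3, C4, C6 and O7 form a ring of four atoms at the transition state. The second reactant, `C/[C:6](N)=[C:4](/C)[CH2:3][OH:7]`, differs in one group: a methyl group takes the place of the hydrogen on C6. In its product C6 carries nitrogen, oxygen, the methyl group and C4. The change stands directly on a reacting atom: C6, where the new bond to O7 forms.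

The forecaster pictured the three-carbon unit taking on allyl-cation character at the transition state, with the migrating oxygen carrying partial negative charge. The amino group on C6 would already push electron density toward that end. A methyl group on C6 should reinforce that push by donating into the positive charge developing there. It would also make that terminus a fully substituted carbon in the product. The forecaster judged that the electronic help should outweigh this extra substitution. The hydrogen member would then have a less stabilized positive centre at C6, and its barrier should sit somewhat higher. The forecaster concluded that the methyl member would have the lower barrier and put a figure on the gap.

The level is ωB97M-V/def2-TZVP//B3LYP-D3(BJ)/def2-SVP in the gas phase and the energies are given in electronic energy, unless something else is named; a barrier is counted from the minimum at the reactant end of the path. Direction first: the blind forecast that the methyl member would have the lower barrier holds: the barrier in electronic energy above the minimum at the reactant end of the path at ωB97M-V/def2-TZVP//B3LYP-D3(BJ)/def2-SVP in the gas phase for the hydrogen member, 57.3 kcal/mol, is higher than that for the methyl member, 55.5 kcal/mol. From one member to the other, the barrier in electronic energy above the minimum at the reactant end of the path at ωB97M-V/def2-TZVP//B3LYP-D3(BJ)/def2-SVP in the gas phase of the methyl member lies 1.8 kcal/mol below that of the hydrogen member. The size of that gap: the blind forecast of 2.0 kcal/mol for the gap by which the methyl member would lie below the other, both barriers taken in electronic energy above the minimum at the reactant end of the path at ωB97M-V/def2-TZVP//B3LYP-D3(BJ)/def2-SVP in the gas phase, came out 0.2 kcal/mol too large, which counts as a hit.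

What happens at the reacting atoms of the two transition states? The methyl group stands on C6, and the bond to ask about next is the one at that carbon. For the forming bond, C6-O7 at the transition state of the hydrogen member, 2.28 Å, is shorter than that bond at the transition state of the methyl member, 2.41 Å. Bond order gives a second view of the same bond. Bond orders are Wiberg bond orders in the IAO basis, at B3LYP-D3(BJ)/def2-SVP. On that scale, the share of its change in bond order that C6-O7 has made at the transition state of the hydrogen member, 30%, is larger than that at the transition state of the methyl member, 24%. The other end of the ring is C3, joined to C6 through C4, and the bond there is C3-O7. In length, C3-O7 at the transition state of the hydrogen member, 2.21 Å, is shorter than that bond at the transition state of the methyl member, 2.31 Å. In bond order, C3-O7 has made 64% of its change in bond order at the transition state of the hydrogen member, and C3-O7 has made 69% of its change in bond order at the transition state of the methyl member. Within each member the two bonds can be set against each other. At the transition state of the hydrogen member, C6-O7 is less advanced than C3-O7, and at the transition state of the methyl member, C3-O7 is further along than C6-O7. Along the path, the transition state is central in both members. Where the step ends is the remaining question. The reaction energy in electronic energy between the minima at the two ends of the path at ωB97M-V/def2-TZVP//B3LYP-D3(BJ)/def2-SVP in the gas phase for the hydrogen member, -1.5 kcal/mol, is higher than that for the methyl member, -2.9 kcal/mol.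

Does the C3-O7 distance at the transition state go along with the barrier here?

In this pair the lower barrier in electronic energy above the minimum at the reactant end of the path at ωB97M-V/def2-TZVP//B3LYP-D3(BJ)/def2-SVP in the gas phase goes with the longer C3-O7 distance at the transition state.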